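Which rival paths lead from the diene `[CH2:2]=[CH:6]/[CH:9]=[CH:8]/F` and the dienophile `[CH2:5]=[C:7](Cl)C=O` to a six-membered ring, and how do their transition states compare?

The bonds change in a ring of six atoms: C2, C6, C9 and C8 of the diene, labelled in `F/[CH:8]=[CH:9]/[CH:6]=[CH2:2]`, and C5 and C7 of the dienophile, labelled in `O=C[C:7](Cl)=[CH2:5]`. Fluorine stands on C8, and C2 is the methylene end of the diene. C7 carries chlorine and the formyl group, and C5 is the methylene end of the dienophile.

Two bonds form on every path, and the fork lies in which ends meet. The ortho pairing is drawn in `F/[CH:8]=[CH:9]/[CH:6]=[CH2:2].O=C[C:7](Cl)=[CH2:5]>>O=C[C@:7]1(Cl)[C@@H:8](F)[CH:9]=[CH:6][CH2:2][CH2:5]1`: C2-C5 forms between the two methylene ends, C8-C7 forms between the carbon with fluorine and the carbon with chlorine, and C7 and C8 stand side by side in the new ring. The meta pairing is drawn in `F/[CH:8]=[CH:9]/[CH:6]=[CH2:2].O=C[C:7](Cl)=[CH2:5]>>O=C[C@@:7]1(Cl)[CH2:2][CH:6]=[CH:9][C@@H:8](F)[CH2:5]1`: C2-C7 and C8-C5 form, and C5 lies between C7 and C8 in the new ring. On each of the four paths C6-C9 rises to a double bond, while C2-C6 and C9-C8 drop to single bonds. The double bond between C5 and C7 drops to a single bond as well.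

Each pairing has two forms, named by the formyl group: in endo it points towards the two inner carbons of the diene, and in exo away from them. The ortho pairing thus gives `O=C[C@@]1(Cl)CCC=C[C@@H]1F` by the exo form and `O=C[C@]1(Cl)CCC=C[C@@H]1F` by the endo form. The meta pairing gives `O=C[C@@]1(Cl)CC=C[C@@H](F)C1` by the endo form and `O=C[C@]1(Cl)CC=C[C@@H](F)C1` by the exo form.

Bond orders are Wiberg bond orders in the IAO basis, at B3LYP-D3(BJ)/def2-SVP. Three questions are open. How far has each new bond come at each transition state? How high is each barrier? Can the calculation tell the two forms of a pairing apart?

Take the ortho pairing in its exo form, where the optimised structure has lengths of 2.01 Å for C2-C5 and 2.71 Å for C8-C7 at the transition state of the exo ortho path. On the scale of bond order, C2-C5 has made 48% of its change in bond order, and C8-C7 has made 16% of its change in bond order. For the energies, here the level is ωB97M-V/def2-TZVP//B3LYP-D3(BJ)/def2-SVP in the gas phase, energies are told in electronic energy and a barrier is measured from the separated molecules, save where something else is named. This path has a barrier of 16.1 kcal/mol in electronic energy above the separated molecules at ωB97M-V/def2-TZVP//B3LYP-D3(BJ)/def2-SVP in the gas phase on the exo ortho path.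

The endo form of the same pairing shows lengths of 2.01 Å for C2-C5 and 2.71 Å for C8-C7 at the transition state of the endo ortho path. Here C2-C5 has made 48% of its change in bond order, and C8-C7 has made 16% of its change in bond order. The path comes to a barrier of 15.2 kcal/mol in electronic energy above the separated molecules at ωB97M-V/def2-TZVP//B3LYP-D3(BJ)/def2-SVP in the gas phase on the endo ortho path.

Now the meta pairing, whose endo form has lengths of 2.56 Å for C2-C7 and 2.04 Å for C8-C5 at the transition state of the endo meta path. In this structure C2-C7 has made 21% of its change in bond order, and C8-C5 has made 45% of its change in bond order. The path shows a barrier of 16.2 kcal/mol in electronic energy above the separated molecules at ωB97M-V/def2-TZVP//B3LYP-D3(BJ)/def2-SVP in the gas phase on the endo meta path.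

The exo form of the meta pairing has lengths of 2.55 Å for C2-C7 and 2.04 Å for C8-C5 at the transition state of the exo meta path. Again on the scale of bond order, C2-C7 has made 22% of its change in bond order, and C8-C5 has made 46% of its change in bond order. This path has a barrier of 16.9 kcal/mol in electronic energy above the separated molecules at ωB97M-V/def2-TZVP//B3LYP-D3(BJ)/def2-SVP in the gas phase on the exo meta path.

Now the two ortho forms can be set beside each other: the barrier in electronic energy above the separated molecules at ωB97M-V/def2-TZVP//B3LYP-D3(BJ)/def2-SVP in the gas phase of the exo ortho path and that of the endo ortho path lie 0.9 kcal/mol apart, which counts as about the same. The endo ortho path and the exo ortho path lie too close to name a winner. Across the two pairings, the barrier in electronic energy above the separated molecules at ωB97M-V/def2-TZVP//B3LYP-D3(BJ)/def2-SVP in the gas phase on the endo meta path, 16.2 kcal/mol, and that on the endo ortho path, 15.2 kcal/mol, are about the same. Within the meta pairing, the barrier in electronic energy above the separated molecules at ωB97M-V/def2-TZVP//B3LYP-D3(BJ)/def2-SVP in the gas phase on the exo meta path, 16.9 kcal/mol, and that on the endo meta path, 16.2 kcal/mol, are about the same. Between the two paths that differ in both pairing and form, from the exo meta path to the endo ortho path the barrier in electronic energy above the separated molecules at ωB97M-V/def2-TZVP//B3LYP-D3(BJ)/def2-SVP in the gas phase goes down by 1.7 kcal/mol, from 16.9 kcal/mol to 15.2 kcal/mol. The series as a whole shows a range of 1.7 kcal/mol between the lowest and the highest value of the barrier in electronic energy above the separated molecules at ωB97M-V/def2-TZVP//B3LYP-D3(BJ)/def2-SVP in the gas phase in the series.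

What sets the transition states apart? Begin with the two new bonds inside each structure. In the ortho pairing, at the transition state of the exo ortho path, C2-C5 is further along than C8-C7, and at the transition state of the endo ortho path, C2-C5 is further along than C8-C7. In the meta pairing, C8-C5 is further along than C2-C7 at the transition state of the endo meta path, and at the transition state of the exo meta path, C2-C7 is less advanced than C8-C5.

Where on the way from the two molecules to the ring do these structures stand? In the calculation, the transition state is early in all four paths.

The four products then come in rising order of the reaction energy in electronic energy between the separate, relaxed molecules of the two sides at ωB97M-V/def2-TZVP//B3LYP-D3(BJ)/def2-SVP in the gas phase: the endo meta path, -48.9 kcal/mol, and the exo meta path, -48.9 kcal/mol, and the endo ortho path, -48.4 kcal/mol, about the same; the exo ortho path, -46.9 kcal/mol.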